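What is the barrier of this step at each of two kinds of calculation on one set of geometries, where does it stand among steps of its kind, and what does that say for a next step of that kind?

In `[H]/[O+:2]=[C-:5]\[C:1](C)(OO)[C:6](=C)O>>C=[C:6](O)/[C:5]([OH:2])=[C:1](\C)OO`, C1 is a carbon with four neighbours: a methyl group, a hydroperoxy group, C5 and C6. Next to it, C6 carries a hydroxyl group and a methylene end, while C5 is bonded to C1 and O2 alone and has a formal negative charge; O2 bears a hydrogen and a formal positive charge. The steps classed with this one are steps that start from one molecule, taken from a public data set and computed anew; they share one pattern of bonds with it: a carbon-carbon bond forms, a carbon-carbon bond breaks, a carbon-carbon single bond becomes a double bond and a carbon-oxygen double bond becomes a single bond. Of a structure only the changing bonds, and which of them have an atom in common, decide on membership; 10 non-hydrogen atoms is the largest member's size.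

Here C5-C6 forms and C1-C6 breaks, a shift of C6, with its hydroxyl group and methylene end, from C1 to C5. The bond C5-O2 drops to a single bond and C5-C1 rises to a double bond. At the saddle point C1, C5 and C6 form a ring of three atoms, and O2 lies outside it. The product `C=[C:6](O)/[C:5]([OH:2])=[C:1](\C)OO` is a neutral diene, its chain running from the methylene end through C6 and C5 to C1, with C5 now bearing a hydroxyl group through O2.

The geometries come from B3LYP-D3(BJ)/def2-SVP; the barriers, electronic energies in the gas phase, count from the minimum at the reactant end of the path. 26.9 kcal/mol at B3LYP-D3(BJ)/def2-SVP, 30.2 kcal/mol at ωB97M-V/def2-TZVP: this step's barrier moves by +3.3 kcal/mol between the two. The class's own record, 62 steps computed alike: a median move of +2.4 kcal/mol, eight of ten from +0.4 kcal/mol to +3.7 kcal/mol: this step lies inside that span. The barrier at ωB97M-V/def2-TZVP of a next step computed alike is estimated by its barrier at B3LYP-D3(BJ)/def2-SVP with the class's median added, give or take 2.0 kcal/mol: eight of ten or more of the counted steps lay inside. If nothing is added, this step's barrier at B3LYP-D3(BJ)/def2-SVP is 3.3 kcal/mol off the one at ωB97M-V/def2-TZVP; the sum with the median, 29.3 kcal/mol, is 0.9 kcal/mol off, within the allowance. This step is itself among the 62 steps counted.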